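Start with what sits on the reacting atoms in `c1ccc([N-:8][N+:4]#[CH:9])cc1.C=CC[CH:3]=[CH2:2]>>C=CC[C@H:3]1[CH:9]=[N:4][N:8](c2ccccc2)[CH2:2]1`. N8 carries the phenyl ring and a formal negative charge. N4 carries the formal positive charge, and C9 bears one hydrogen and is drawn with a triple bond to N4. On the other partner, C2 is a terminal methylene end, and C3 bears the allyl chain. That chain ends in a second double bond, which stays untouched in the drawn step. What must change? C9-C3 forms, N8-C2 forms, C9-N4 drops to a double bond, and C3-C2 drops to a single bond. A ring closes, with the allyl chain on C3 and the phenyl ring on N8.

The step drawn here, read from left to right, is a 1,3-dipolar cycloaddition of a nitrile imine to an alkene.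

What would you guess from the structures alone? The forecaster reasoned that the dipole is unstabilized and the alkene unactivated. From those two features it expected a barrier somewhat above that of strongly activated partners. The forecaster expected a strongly exothermic reaction because two pi bonds should become two sigma bonds. It reasoned that the dipole should also give up charge separation on becoming a neutral ring.

How high is the barrier, then? You need the convention for that: the setting, unless another is named: electronic energy, ωB97M-V/def2-TZVP//B3LYP-D3(BJ)/def2-SVP, the gas phase, with a barrier measured from the separated molecules. The calculation gives a barrier of 8.0 kcal/mol above the separated molecules, in electronic energy at ωB97M-V/def2-TZVP//B3LYP-D3(BJ)/def2-SVP in the gas phase. The blind forecast of 11.0 kcal/mol for the barrier in electronic energy above the separated molecules at ωB97M-V/def2-TZVP//B3LYP-D3(BJ)/def2-SVP in the gas phase lies 3.0 kcal/mol over the calculated value.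

From where do you count? A second starting point carries a barrier of 11.4 kcal/mol above the complex of the two partners, in electronic energy at ωB97M-V/def2-TZVP//B3LYP-D3(BJ)/def2-SVP in the gas phase.

How far apart do the two zeros lie at the level of the geometries? Counted from the complex of the two partners the barrier in electronic energy at B3LYP-D3(BJ)/def2-SVP in the gas phase is 4.4 kcal/mol higher than counted from the separated molecules. Keep basis-set superposition in mind: with a double-zeta basis, partners that sit close use each other's basis functions, so the complex and the saddle point both come out a few kcal/mol too low relative to the separated molecules.

What does the choice of level do to the same structures? Level after level on the same structures (the saddle point and the minima on both sides, from B3LYP-D3(BJ)/def2-SVP), the barrier in electronic energy above the separated molecules in the gas phase reads 4.4 kcal/mol at B3LYP-D3(BJ)/def2-SVP, 7.5 kcal/mol at M06-2X/6-311+G(d,p), 7.5 kcal/mol at ωB97X-D/6-311+G(d,p), 7.0 kcal/mol at ωB97X-D/def2-SVP and 8.0 kcal/mol at ωB97M-V/def2-TZVP. Now set the others against the level of the geometries, one at a time. From B3LYP-D3(BJ)/def2-SVP to M06-2X/6-311+G(d,p)//B3LYP-D3(BJ)/def2-SVP the barrier, counted from the separated molecules, rises by 3.1 kcal/mol; both barriers are in electronic energy in the gas phase. Next, from B3LYP-D3(BJ)/def2-SVP to ωB97X-D/6-311+G(d,p)//B3LYP-D3(BJ)/def2-SVP the barrier, counted from the separated molecules, rises by 3.1 kcal/mol; both barriers are in electronic energy in the gas phase. Then, from B3LYP-D3(BJ)/def2-SVP to ωB97X-D/def2-SVP//B3LYP-D3(BJ)/def2-SVP the barrier, counted from the separated molecules, rises by 2.6 kcal/mol; both barriers are in electronic energy in the gas phase.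

And a continuum around the molecules? At B3LYP-D3(BJ)/def2-SVP, in electronic energy, the SMD (solvation model based on density) continuum model of toluene in place of the gas phase moves the barrier, counted from the separated molecules, by 0.1 kcal/mol: the two values count as about the same. Next, at B3LYP-D3(BJ)/def2-SVP, in electronic energy, a conductor-like polarizable continuum model of toluene in place of the gas phase moves the barrier, counted from the separated molecules, by 0.7 kcal/mol: the two values count as about the same. Then, at B3LYP-D3(BJ)/def2-SVP, in electronic energy, the SMD (solvation model based on density) continuum model of acetonitrile in place of the gas phase moves the barrier, counted from the separated molecules, by 0.4 kcal/mol: the two values count as about the same. Finally, at B3LYP-D3(BJ)/def2-SVP, in electronic energy, a conductor-like polarizable continuum model of acetonitrile in place of the gas phase raises the barrier, counted from the separated molecules, by 1.3 kcal/mol.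

Where does the step lead? The step comes with a reaction energy that comes to -65.7 kcal/mol between the minima at the two ends of the path, in electronic energy at ωB97M-V/def2-TZVP//B3LYP-D3(BJ)/def2-SVP in the gas phase. It also has a reaction energy that comes to -60.6 kcal/mol between the minima at the two ends of the path, in electronic energy at B3LYP-D3(BJ)/def2-SVP in the gas phase. The whole reaction shows a reaction energy that comes to -69.2 kcal/mol between the separate, relaxed molecules of the two sides, in electronic energy at ωB97M-V/def2-TZVP//B3LYP-D3(BJ)/def2-SVP in the gas phase. The blind forecast of -52.0 kcal/mol for the reaction energy in electronic energy between the separate, relaxed molecules of the two sides at ωB97M-V/def2-TZVP//B3LYP-D3(BJ)/def2-SVP in the gas phase lies 17.2 kcal/mol over the calculated value.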